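`CC(=O)[C:1](C)=[N+:4]=[N-:5].Br[C:6]#[CH:7]`

The diazo carbon C1 of `CC(=O)[C:1](C)=[N+:4]=[N-:5]` carries a methyl group and an acetyl group and is drawn doubly bonded to N4, which bears a formal positive charge; the terminal nitrogen N5 bears a formal negative charge. In `Br[C:6]#[CH:7]` a triple bond joins C6, which carries bromine, to C7, which carries hydrogen. The whole change as drawn is `CC(=O)[C:1](C)=[N+:4]=[N-:5].Br[C:6]#[CH:7]>>CC(=O)[C@:1]1(C)[N:4]=[N:5][CH:7]=[C:6]1Br`.

The step drawn here, read from left to right, is a 1,3-dipolar cycloaddition of a diazo compound to an alkyne.

Which atoms find new partners? Two bonds form. The diazo carbon C1 joins the bromine-bearing carbon C6 in the new bond C1-C6. The terminal nitrogen N5 joins the hydrogen-bearing carbon C7 in the new bond N5-C7.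

What becomes of the bonds already present between the reacting atoms? C1-N4 drops to a single bond. C6-C7 drops to a double bond. N4 and N5 are drawn doubly bonded on each side of the arrow. No bond breaks as drawn, and every atom of the two molecules is still present on the right of the arrow.

What is new in the product, `CC(=O)[C@:1]1(C)[N:4]=[N:5][CH:7]=[C:6]1Br`? A ring closes through C1, N4, N5, C7 and C6, and the formal charges of the diazo unit are gone. C1 now bears four different partners, the acetyl group, the methyl group, N4 and C6, and it is drawn as a stereocentre with one configuration. C6 bears bromine and C7 bears hydrogen, each now as a member of the ring.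

Barriers from the separated molecules, in electronic energy, in the gas phase, on geometries optimised at B3LYP-D3(BJ)/def2-SVP. From B3LYP-D3(BJ)/def2-SVP to ωB97M-V/def2-TZVP this step's barrier goes from 12.2 kcal/mol to 15.9 kcal/mol: by +3.7 kcal/mol. Over 226 steps of the class, computed alike, that change has a median of +3.7 kcal/mol; its middle eight tenths run from +2.8 kcal/mol to +6.4 kcal/mol: this step lies inside that span. In eight of ten or more of these steps the class's median, added to the barrier at B3LYP-D3(BJ)/def2-SVP, gave the barrier at ωB97M-V/def2-TZVP to within 2.7 kcal/mol: on a next step of the class computed alike allow for that much. For this step the sum is 15.9 kcal/mol and the barrier at ωB97M-V/def2-TZVP 15.9 kcal/mol: 0.0 kcal/mol apart, within the allowance; taken as it is, the barrier at B3LYP-D3(BJ)/def2-SVP misses that at ωB97M-V/def2-TZVP by 3.7 kcal/mol; this step is one of the 226 steps counted.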